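One bond has to be made and two have to be broken in `COC(=O)C[CH2:6][C:8](=O)[N:2]=[N+:9]=[N-:1]>>COC(=O)C[CH2:6][N:2]=[C:8]=O.[N:9]#[N:1]`: C6-N2 forms, C6-C8 breaks and N2-N9 breaks. Two further bonds stay in place and change their drawn order: C8-N2 rises to a double bond, and N9-N1 rises to a triple bond.

Read from the left, the reactant `COC(=O)C[CH2:6][C:8](=O)[N:2]=[N+:9]=[N-:1]` is a methyl ester at one end and an acyl azide at the other, with two methylene groups between them. C6 is the methylene carbon next to the acyl carbon C8, and C8 carries a doubly bonded oxygen and the chain of three nitrogens N2, N9 and N1. That chain is drawn with two double bonds, N2 to N9 and N9 to N1, with a formal plus charge on N9 and a formal minus charge on N1.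

On the product side stand two molecules. The isocyanate `COC(=O)C[CH2:6][N:2]=[C:8]=O` has C6 bound to N2 and N2 doubly bound to C8, which still holds its oxygen, so C8 ends with two double bonds and no bond to any carbon. The other product, `[N:9]#[N:1]`, is dinitrogen, built from N9 and N1, and neither product carries a formal charge. The carbon chain thus changes its point of attachment: C6 starts on C8 and ends on N2, the neighbour of C8, while N2 gives up N9. As drawn, the ester group and the methylene carbon beside it take no part, and every atom of the reactant reappears in one of the two products.

All of this is written as a single step, from one minimum across one saddle point to the two products. The question is how high that saddle point stands.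

Each number in a solvent rests on single points at the gas-phase geometries, in electronic energy at B3LYP-D3(BJ)/def2-SVP, and is set against the gas phase; the barrier is counted from the minimum at the reactant end of the path; up to 0.5 kcal/mol counts as about the same. For this step the calculation gives a barrier of 38.0 kcal/mol in the gas phase. With the conductor-like model, acetonitrile lowers the barrier by 1.5 kcal/mol; toluene lowers it by 0.8 kcal/mol. With SMD, acetonitrile lowers the barrier by 0.9 kcal/mol; toluene lowers it by 0.3 kcal/mol: the second counts as about the same as in the gas phase. The two continuum models part most for acetonitrile: SMD gives a barrier 0.6 kcal/mol higher than the conductor-like model. The charges are IAO charges. The labelled atoms are the methylene carbon C6, the carbonyl carbon C8 and the three azide nitrogens N2, N9 and N1, and at them C6-N2 forms, C6-C8 breaks, N2-N9 breaks, C8-N2 rises to a double bond and N9-N1 rises to a triple bond. At the transition state the labelled atoms bear 0.44 e less charge, signs aside, than at the reactant end of the path. In every 100 of the 7,221 steps computed alike whose labelled atoms bear over 0.10 e less charge, signs aside, at the transition state, acetonitrile in the conductor-like model lowers the barrier in 31, raises it in 32 and leaves it about the same in 37: this step belongs to the 31 with the lower barrier; in SMD acetonitrile lowers this step's barrier. This step's gas-phase barrier is better taken from ωB97M-V/def2-TZVP, which on the same geometries gives 29.7 kcal/mol.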